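`c1ccc([C:2]#[N+:3][S-:7])cc1.FC(F)(F)C[C:5]#[CH:9]>>FC(F)(F)C[c:5]1[c:2](-c2ccccc2)[n:3][s:7][cH:9]1`

`c1ccc([C:2]#[N+:3][S-:7])cc1.c1cc(C[C:5]#[CH:9])co1>>c1ccc(-[c:2]2[n:3][s:7][cH:9][c:5]2Cc2ccoc2)cc1`

As drawn, from left to right, either reaction is a 1,3-dipolar cycloaddition of a nitrile sulfide to an alkyne.

One group separates the two structures: the trifluoromethyl member has a trifluoromethyl group where the 3-furyl member has a 3-furyl ring. Everything else in the reactants is shared. The nitrile sulfide in both reactions is benzonitrile sulfide: C2 carries a phenyl ring and is triply bonded to N3, which bears a formal positive charge, and N3 is joined to S7, which bears a formal negative charge. Its partner is a terminal alkyne, with a hydrogen on C9 and a methylene carbon on C5. The changed group stands on that methylene carbon, one atom removed from C5 and off the reacting atoms themselves. The trifluoromethyl group is one carbon bearing three fluorines; the 3-furyl group is a five-membered furan ring, bonded through a ring carbon one atom away from the ring oxygen.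

In both reactions two bonds form, C2-C5 and S7-C9, and none is drawn as breaking. C2-N3 and C5-C9, the triple bonds of the reactants, become ring bonds of the product. The new five-membered ring runs through C2, N3, S7, C9 and C5. Each product is an isothiazole with the phenyl ring on C2, a hydrogen on C9 and the methylene carbon on C5, which bears the trifluoromethyl group in the trifluoromethyl member and the 3-furyl ring in the 3-furyl member.

At 1.0 kcal/mol or less a gap counts as too close to call; both members' barriers are counted from the separated molecules; each structure is the one optimised in the gas phase, with the solvent model added by a single-point calculation; all barriers here are electronic energies from one level, B3LYP-D3(BJ)/def2-SVP.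

In the gas phase the barrier is 7.5 kcal/mol for the trifluoromethyl member and 5.9 kcal/mol for the 3-furyl member: the two lie 1.6 kcal/mol apart, and the 3-furyl member has the lower barrier.

In a conductor-like polarizable continuum model of acetonitrile the calculation gives 9.9 kcal/mol for the trifluoromethyl member and 8.8 kcal/mol for the 3-furyl member; the 3-furyl member's is the lower by 1.1 kcal/mol.

Set against the gas phase, the conductor-like model of acetonitrile moves the trifluoromethyl member's barrier by +2.4 kcal/mol and the 3-furyl member's by +2.9 kcal/mol; the gap, the 3-furyl member's barrier less the trifluoromethyl member's, goes from -1.6 kcal/mol to -1.1 kcal/mol: a move of 0.5 kcal/mol.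

With 383 pairs of 291 reactions of this class counted, by size, the median move is 2.4 kcal/mol for a barrier and 0.2 kcal/mol for a gap, and eight gaps of ten move by 0.6 kcal/mol or less; where the gap is called in the gas phase, in 134 pairs, the order holds in the conductor-like model of acetonitrile in 101, turns in none and is too close to call in 33; this pair is among those counted.

Should a further pair of this class come up, the estimate of the gap in the conductor-like model of acetonitrile is the gap in the gas phase, to within 0.6 kcal/mol in eight cases of ten; against a gap's 0.2 kcal/mol, a barrier's own median move is 2.4 kcal/mol: twice as much or more; the 0.6 kcal/mol comes from the spread of the gaps' moves and says nothing of the error of the continuum model.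

For this pair the gap's move is 0.5 kcal/mol: within the 0.6 kcal/mol that covers eight cases of ten; the pair's order holds: the 3-furyl member has the lower barrier in the gas phase and in the conductor-like model of acetonitrile.

How often such an estimate holds was counted on some computed cases of the class; for further cases it may hold less often.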